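Student: What happens, bond by bond, when the aldehyde hydrogen of this alkynyl aldehyde moves over to the oxygen, and how high is the climb?

Tutor: Let us begin with what the drawings show. The reactant is `CC#C[CH:4]=[O:5]`. C4 is the carbonyl carbon. It carries the hydrogen H4, is doubly bonded to the oxygen O5, and is joined on its remaining side to a carbon-carbon triple bond that ends in a methyl group. The product is `C[C+]=C=[C-:4][OH:5]`. There the former H4 sits on O5, and C4 is drawn with a negative formal charge and only two neighbours, while the carbon next to the methyl group is drawn with a positive formal charge. So C4-H4 breaks and O5-H4 forms, and C4-O5 drops to a single bond, while, as drawn, the bond from C4 to its neighbouring carbon rises to a double bond and the carbon-carbon triple bond drops to a double bond. The three reacting atoms C4, H4 and O5 make a ring of three atoms at the transition state.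

What would one expect from these structures alone? A forecaster reasoned that the product is a carbon with two neighbours whose character would spread into the adjoining triple bond. It reasoned that the product should still lie well above the aldehyde, because a carbon-oxygen double bond and a strong bond from carbon to hydrogen would be traded away. From that the forecaster concluded that the transition state would be late. The forecaster thought that C4-H4 would have to stretch before O5-H4 could gain strength, because the angle at the migrating hydrogen would be acute in so tight a ring. The forecaster pictured a single transition state with no intermediate, so the path should run in one stage. For the barrier, the forecaster argued that the alkynyl group should bring the climb below that of simpler aldehydes.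

Now we follow the path. Two conventions are needed: energies are given in electronic energy at B3LYP-D3(BJ)/def2-SVP in the gas phase, unless something else is named, and a barrier is counted from the minimum at the reactant end of the path, and bond orders are Wiberg bond orders in the IAO basis and charges are IAO charges.

Look at the hydrogen where it stands between its two partners at the top of the path: at 34% of the stretch of the path in which the bonds change the electronic energy at B3LYP-D3(BJ)/def2-SVP in the gas phase is 81.4 kcal/mol above the minimum at the reactant end of the path, with O5-H4 at 1.19 Å (bond order 0.34), C4-H4 at 1.25 Å (0.48). Where does the saddle point lie? The transition state lies at 34% of the stretch of the path in which the bonds change. On its position, the blind forecast that the transition state would be late does not hold: judged by how far the bond changes have come, the transition state is central.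

The height of the climb is the next question. The calculation gives a barrier of 81.4 kcal/mol in electronic energy above the minimum at the reactant end of the path at B3LYP-D3(BJ)/def2-SVP in the gas phase. With the second functional on the same geometries it gives a barrier of 80.7 kcal/mol in electronic energy above the minimum at the reactant end of the path at ωB97M-V/def2-TZVP//B3LYP-D3(BJ)/def2-SVP in the gas phase. As for the estimate, the blind forecast of 67.0 kcal/mol for the barrier in electronic energy above the minimum at the reactant end of the path at B3LYP-D3(BJ)/def2-SVP in the gas phase came out 14.4 kcal/mol too low.

How do the two bonds to H4 share the path? C4-H4 is half changed at 37% of the stretch of the path in which the bonds change, and O5-H4 is half changed at 45% of that stretch. On the sequence, the blind forecast that C4-H4 would change before O5-H4 along the path has the numbers leaning in its favour: they put C4-H4 ahead, though not by enough on every measure for a firm call.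

Next look toward the product end, where H4 has settled near the oxygen: at 91% of the stretch of the path in which the bonds change the electronic energy at B3LYP-D3(BJ)/def2-SVP in the gas phase is 59.2 kcal/mol above the minimum at the reactant end of the path, with O5-H4 at 0.98 Å (bond order 0.76), C4-H4 at 1.56 Å (0.05).

That leaves the form of the path between its two ends: the blind forecast that the path would run in one stage holds: the path has a single stage.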